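`CS(=O)(=O)[C:7]([CH:8]=[CH2:2])=[CH2:3].FC[CH:1]=[O:4]`

On the first molecule, C7 carries a methylsulfonyl group and is bonded to two further carbons: C3, a methylene end, and C8, the inner carbon of a vinyl group whose methylene end is C2. On the second molecule, the aldehyde carbon C1 carries a fluoromethyl group and a double bond to O4. The reaction as drawn is `CS(=O)(=O)[C:7]([CH:8]=[CH2:2])=[CH2:3].FC[CH:1]=[O:4]>>CS(=O)(=O)[C:7]1=[CH:8][CH2:2][O:4][C@@H:1](CF)[CH2:3]1`. Two bonds form, C3-C1 and C2-O4, and they close a six-membered ring. C7-C8 rises to a double bond. C3-C7 drops to a single bond, as do C8-C2 and C1-O4.

As drawn, from left to right, this step is a hetero-Diels-Alder reaction of a diene with a heterodienophile.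

What barrier should this pair face? The forecaster reasoned that the methylsulfonyl group would draw density from the diene. It reasoned that the fluoromethyl group would make the carbonyl partner more electrophilic still. The forecaster concluded that neither partner would donate well and that the frontier-orbital gap would stay large. The forecaster expected a barrier well above those of activated all-carbon cases.

And the energy of the whole step? The forecaster argued that the step would trade two pi bonds for two new single bonds and a ring. It reasoned that the strong carbonyl pi bond would leave the step less exothermic than an all-carbon counterpart. It expected a clearly downhill step all the same.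

How high is the barrier, then? The setting, unless another is named: electronic energy, ωB97M-V/def2-TZVP//B3LYP-D3(BJ)/def2-SVP, the gas phase, with a barrier measured from the separated molecules. Crossing the saddle point costs a 23.8 kcal/mol barrier above the separated molecules, in electronic energy at ωB97M-V/def2-TZVP//B3LYP-D3(BJ)/def2-SVP in the gas phase. The blind forecast of 27.0 kcal/mol for the barrier in electronic energy above the separated molecules at ωB97M-V/def2-TZVP//B3LYP-D3(BJ)/def2-SVP in the gas phase proved 3.2 kcal/mol too high.

From where else can that climb be counted? The two molecules also form a complex at the reactant end of the path. Counted from this complex, the saddle point presents a 28.6 kcal/mol barrier above the complex of the two partners, in electronic energy at ωB97M-V/def2-TZVP//B3LYP-D3(BJ)/def2-SVP in the gas phase. Counted from the complex of the two partners the barrier in electronic energy at B3LYP-D3(BJ)/def2-SVP in the gas phase is 7.9 kcal/mol higher than counted from the separated molecules. One caution: in a basis of this size each partner borrows the other's basis functions once the two are close, which lowers the complex and the transition state by a few kcal/mol against the separated molecules (basis-set superposition).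

What does the level of theory do on unchanged structures? Level after level on the same structures (the saddle point and the minima on both sides, from B3LYP-D3(BJ)/def2-SVP), the barrier in electronic energy above the separated molecules in the gas phase reads 17.7 kcal/mol at B3LYP-D3(BJ)/def2-SVP, 23.6 kcal/mol at B3LYP/6-31G(d), 16.5 kcal/mol at B3LYP-D3(BJ)/6-31G(d) and 23.8 kcal/mol at ωB97M-V/def2-TZVP. Set against the geometry's own level, in electronic energy in the gas phase, the change from B3LYP-D3(BJ)/def2-SVP to B3LYP/6-31G(d)//B3LYP-D3(BJ)/def2-SVP raises the barrier, counted from the separated molecules, by 5.9 kcal/mol, while in electronic energy in the gas phase, the change from B3LYP-D3(BJ)/def2-SVP to B3LYP-D3(BJ)/6-31G(d)//B3LYP-D3(BJ)/def2-SVP lowers the barrier, counted from the separated molecules, by 1.2 kcal/mol.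

What does a solvent do to the barrier? At B3LYP-D3(BJ)/def2-SVP, in electronic energy, a conductor-like polarizable continuum model of acetonitrile in place of the gas phase moves the barrier, counted from the separated molecules, by 0.2 kcal/mol: the two values count as about the same, and at B3LYP-D3(BJ)/def2-SVP, in electronic energy, the SMD (solvation model based on density) continuum model of acetonitrile in place of the gas phase moves the barrier, counted from the separated molecules, by 0.8 kcal/mol: the two values count as about the same. At B3LYP-D3(BJ)/def2-SVP, in electronic energy, a conductor-like polarizable continuum model of toluene in place of the gas phase moves the barrier, counted from the separated molecules, by 0.1 kcal/mol: the two values count as about the same, and at B3LYP-D3(BJ)/def2-SVP, in electronic energy, the SMD (solvation model based on density) continuum model of toluene in place of the gas phase moves the barrier, counted from the separated molecules, by 0.3 kcal/mol: the two values count as about the same.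

Where does the step lead? The path has a -28.4 kcal/mol reaction energy between the minima at the two ends of the path, in electronic energy at ωB97M-V/def2-TZVP//B3LYP-D3(BJ)/def2-SVP in the gas phase. The two sides show a -33.4 kcal/mol reaction energy between the separate, relaxed molecules of the two sides, in electronic energy at ωB97M-V/def2-TZVP//B3LYP-D3(BJ)/def2-SVP in the gas phase. The same minima give a -24.9 kcal/mol reaction energy between the minima at the two ends of the path, in electronic energy at B3LYP-D3(BJ)/def2-SVP in the gas phase. The blind forecast of -28.0 kcal/mol for the reaction energy in electronic energy between the separate, relaxed molecules of the two sides at ωB97M-V/def2-TZVP//B3LYP-D3(BJ)/def2-SVP in the gas phase proved 5.4 kcal/mol too high.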